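Which bonds have to be made and broken can be read from the reaction as drawn, `C[c:4]1[n:7][n:10][cH:11][n:6][n:9]1.N#C/[CH:2]=[CH:5]/C(F)(F)F>>C[C@:4]12[N:7]=[N:10][C@H:11]([N:6]=[N:9]1)[C@@H:5](C(F)(F)F)[C@@H:2]2C#N`. Two bonds form, C4-C2 and C11-C5. The drawing marks no bond as breaking outright. C4 carries the methyl group and C11 a hydrogen; on the alkene, C2 carries the cyano group and C5 the trifluoromethyl group. C2-C5 drops to a single bond. In the six-membered ring of `C[c:4]1[n:7][n:10][cH:11][n:6][n:9]1`, C4-N7, C4-N9, N6-C11 and N10-C11 each drop to a single bond, while N7-N10 and N9-N6 each rise to a double bond. The product is a bicycle with C4 and C11 as its bridgeheads, and its three bridges are the two nitrogen pairs and the pair C2 and C5.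

The step drawn here, read from left to right, is a Diels-Alder reaction of an azine with an alkene or allene.

Where do the structures come from? The saddle point and the minima on both sides were optimised at B3LYP-D3(BJ)/def2-SVP, in the gas phase, and each further level below is a single point on those structures.

Two questions are open. How high is the barrier of this step, and what is its reaction energy? And how far do these numbers differ from level to level? Throughout, energies are given in electronic energy at B3LYP-D3(BJ)/def2-SVP in the gas phase and a barrier is counted from the separated molecules, unless something else is named.

Begin with the level of the optimisation. For this step the calculation finds a barrier of 13.5 kcal/mol above the separated molecules, in electronic energy at B3LYP-D3(BJ)/def2-SVP in the gas phase. Between its two sides lies a reaction energy of -18.3 kcal/mol between the separate, relaxed molecules of the two sides, in electronic energy at B3LYP-D3(BJ)/def2-SVP in the gas phase.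

What do the same structures give at another level? The step now has a barrier of 14.1 kcal/mol above the separated molecules, in electronic energy at PBE0-D3(BJ)/def2-TZVP//B3LYP-D3(BJ)/def2-SVP in the gas phase. Its two sides stand at a reaction energy of -22.8 kcal/mol between the separate, relaxed molecules of the two sides, in electronic energy at PBE0-D3(BJ)/def2-TZVP//B3LYP-D3(BJ)/def2-SVP in the gas phase. As for the shift, going from B3LYP-D3(BJ)/def2-SVP to PBE0-D3(BJ)/def2-TZVP//B3LYP-D3(BJ)/def2-SVP, in electronic energy in the gas phase, moves the barrier, counted from the separated molecules, by 0.6 kcal/mol: the two values count as about the same.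

The next level takes the same structures, and the question stays the same: what are the two numbers? The barrier comes out as a barrier of 18.0 kcal/mol above the separated molecules, in electronic energy at ωB97M-V/def2-TZVP//B3LYP-D3(BJ)/def2-SVP in the gas phase. For the two sides there is a reaction energy of -22.2 kcal/mol between the separate, relaxed molecules of the two sides, in electronic energy at ωB97M-V/def2-TZVP//B3LYP-D3(BJ)/def2-SVP in the gas phase. Set against the starting level, going from B3LYP-D3(BJ)/def2-SVP to ωB97M-V/def2-TZVP//B3LYP-D3(BJ)/def2-SVP, in electronic energy in the gas phase, raises the barrier, counted from the separated molecules, by 4.5 kcal/mol.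

Two levels remain, and their names differ in the basis set. What does the first of them give? Its barrier is a barrier of 18.8 kcal/mol above the separated molecules, in electronic energy at ωB97X-D/6-311+G(d,p)//B3LYP-D3(BJ)/def2-SVP in the gas phase. Its value for the two sides is a reaction energy of -21.2 kcal/mol between the separate, relaxed molecules of the two sides, in electronic energy at ωB97X-D/6-311+G(d,p)//B3LYP-D3(BJ)/def2-SVP in the gas phase. In terms of the shift, going from B3LYP-D3(BJ)/def2-SVP to ωB97X-D/6-311+G(d,p)//B3LYP-D3(BJ)/def2-SVP, in electronic energy in the gas phase, raises the barrier, counted from the separated molecules, by 5.3 kcal/mol.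

And the last of them? The step there has a barrier of 21.3 kcal/mol above the separated molecules, in electronic energy at ωB97X-D/def2-TZVP//B3LYP-D3(BJ)/def2-SVP in the gas phase. Its two sides stand at a reaction energy of -18.2 kcal/mol between the separate, relaxed molecules of the two sides, in electronic energy at ωB97X-D/def2-TZVP//B3LYP-D3(BJ)/def2-SVP in the gas phase. The shift completes the series: going from B3LYP-D3(BJ)/def2-SVP to ωB97X-D/def2-TZVP//B3LYP-D3(BJ)/def2-SVP, in electronic energy in the gas phase, raises the barrier, counted from the separated molecules, by 7.8 kcal/mol.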